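`COC(=O)[CH:3]=[N+:1]=[N-:8].C[C:9]1=[CH:5]C1`

Two bonds have to be made: C3-C9 forms and N8-C5 forms. No bond of the drawn structures is broken outright. The partners are `COC(=O)[CH:3]=[N+:1]=[N-:8]` and `C[C:9]1=[CH:5]C1`, and the whole change is written `COC(=O)[CH:3]=[N+:1]=[N-:8].C[C:9]1=[CH:5]C1>>COC(=O)[C@H:3]1[N:1]=[N:8][C@H:5]2C[C@@:9]12C`.

What do the structures say about the atoms involved? C3 carries the ester group and is joined to N1, which is joined to the terminal N8. C9 carries a methyl group and is doubly bonded to C5 inside a ring of three carbon atoms. In the product `COC(=O)[C@H:3]1[N:1]=[N:8][C@H:5]2C[C@:9]21C` that small ring is kept, and a new ring is fused to it along the bond between C9 and C5.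

What happens to the bonds between the reacting atoms? C3-N1 drops to a single bond, and C9-C5 drops to a single bond as well. N1 and N8 are drawn with a double bond on both sides of the arrow.

What shape does the saddle point have? The reacting atoms C3, N1, N8, C5 and C9 form a ring of five atoms there, with the ester carbonyl group in the s-trans arrangement relative to the C3-N1 bond.

How are the energies counted? For everything below, the level is B3LYP-D3(BJ)/def2-SVP in the gas phase and the energies are given in electronic energy, unless something else is named; a barrier is counted from the separated molecules. The saddle point and the minima on both sides were optimised at that level, and every other level is a single point on those structures.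

How high is the barrier at each of the levels? In the calculation, keeping the structures of the saddle point and of the minima on both sides as B3LYP-D3(BJ)/def2-SVP gave them, the barrier in electronic energy above the separated molecules in the gas phase is 9.0 kcal/mol at B3LYP-D3(BJ)/def2-SVP, 12.1 kcal/mol at PBE0-D3(BJ)/def2-TZVP and 12.3 kcal/mol at ωB97X-D/def2-SVP.

What does the reaction energy come to at the geometry's own level? The computed value is a reaction energy of -49.6 kcal/mol in electronic energy between the separate, relaxed molecules of the two sides at B3LYP-D3(BJ)/def2-SVP in the gas phase. The next level yields a reaction energy of -54.4 kcal/mol in electronic energy between the separate, relaxed molecules of the two sides at PBE0-D3(BJ)/def2-TZVP//B3LYP-D3(BJ)/def2-SVP in the gas phase. With the remaining level comes a reaction energy of -57.1 kcal/mol in electronic energy between the separate, relaxed molecules of the two sides at ωB97X-D/def2-SVP//B3LYP-D3(BJ)/def2-SVP in the gas phase.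

How does each of the other barriers stand against that of the geometry's own level? For this saddle point, going from B3LYP-D3(BJ)/def2-SVP to PBE0-D3(BJ)/def2-TZVP//B3LYP-D3(BJ)/def2-SVP, in electronic energy in the gas phase, raises the barrier, counted from the separated molecules, by 3.0 kcal/mol. In the same way, going from B3LYP-D3(BJ)/def2-SVP to ωB97X-D/def2-SVP//B3LYP-D3(BJ)/def2-SVP, in electronic energy in the gas phase, raises the barrier, counted from the separated molecules, by 3.2 kcal/mol.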